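Start with the ring in which the bonds change, and take it from the drawing: `COC(=O)[CH:8]=[N+:5]=[N-:3].CCC[C:9]#[C:4]C>>CCC[C:9]1=[C:4](C)[N:3]=[N:5][C@H:8]1C(=O)OC`. At the saddle point the reacting atoms form a ring of five: C8, N5, N3, C4 and C9. The step drawn here, read from left to right, is a 1,3-dipolar cycloaddition of a diazo compound to an alkyne.

What can you see in the structures alone? Two bonds form, C8-C9 and N3-C4. C8 carries the ester group and a hydrogen, C9 carries the propyl chain, and C4 carries the methyl group. C8-N5 drops to a single bond. C9-C4 is drawn as a triple bond on the left and as a double bond on the right.

Where was the saddle point found? The calculation optimised it, with the minima on both sides, at B3LYP-D3(BJ)/def2-SVP in the gas phase. Every other level you meet here is a single point on those structures. So you have two questions. What barrier does each level give? And how far does each one stand from the geometry's own level?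

Unless the sentence names something else, read every energy as electronic energy at B3LYP-D3(BJ)/def2-SVP in the gas phase and every barrier as measured from the separated molecules. For this step, the calculation finds a barrier of 16.1 kcal/mol in electronic energy above the separated molecules at B3LYP-D3(BJ)/def2-SVP in the gas phase.

Now take the other levels, one functional after another, and within a functional one basis set after another. The calculation gives the step a barrier of 19.9 kcal/mol in electronic energy above the separated molecules at B3LYP-D3(BJ)/def2-TZVP//B3LYP-D3(BJ)/def2-SVP in the gas phase. Next comes a barrier of 19.1 kcal/mol in electronic energy above the separated molecules at PBE0-D3(BJ)/def2-TZVP//B3LYP-D3(BJ)/def2-SVP in the gas phase. The third functional opens with a barrier of 19.7 kcal/mol in electronic energy above the separated molecules at ωB97X-D/def2-SVP//B3LYP-D3(BJ)/def2-SVP in the gas phase. Its second entry is a barrier of 23.5 kcal/mol in electronic energy above the separated molecules at ωB97X-D/def2-TZVP//B3LYP-D3(BJ)/def2-SVP in the gas phase. Its third is a barrier of 21.3 kcal/mol in electronic energy above the separated molecules at ωB97X-D/6-311+G(d,p)//B3LYP-D3(BJ)/def2-SVP in the gas phase.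

What about the two ends of the drawing? The same structures yield a reaction energy that comes to -46.3 kcal/mol in electronic energy between the separate, relaxed molecules of the two sides at B3LYP-D3(BJ)/def2-SVP in the gas phase. Beside it stands a reaction energy that comes to -40.3 kcal/mol in electronic energy between the separate, relaxed molecules of the two sides at B3LYP-D3(BJ)/def2-TZVP//B3LYP-D3(BJ)/def2-SVP in the gas phase. Then you have a reaction energy that comes to -49.9 kcal/mol in electronic energy between the separate, relaxed molecules of the two sides at PBE0-D3(BJ)/def2-TZVP//B3LYP-D3(BJ)/def2-SVP in the gas phase. For the third functional, the step has a reaction energy that comes to -52.7 kcal/mol in electronic energy between the separate, relaxed molecules of the two sides at ωB97X-D/def2-SVP//B3LYP-D3(BJ)/def2-SVP in the gas phase. Next stands a reaction energy that comes to -47.0 kcal/mol in electronic energy between the separate, relaxed molecules of the two sides at ωB97X-D/def2-TZVP//B3LYP-D3(BJ)/def2-SVP in the gas phase. The list closes with a reaction energy that comes to -49.7 kcal/mol in electronic energy between the separate, relaxed molecules of the two sides at ωB97X-D/6-311+G(d,p)//B3LYP-D3(BJ)/def2-SVP in the gas phase.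

And the shifts in the barrier? Take them in the same order. Going from B3LYP-D3(BJ)/def2-SVP to B3LYP-D3(BJ)/def2-TZVP//B3LYP-D3(BJ)/def2-SVP, in electronic energy in the gas phase, raises the barrier, counted from the separated molecules, by 3.8 kcal/mol. Then, going from B3LYP-D3(BJ)/def2-SVP to PBE0-D3(BJ)/def2-TZVP//B3LYP-D3(BJ)/def2-SVP, in electronic energy in the gas phase, raises the barrier, counted from the separated molecules, by 3.0 kcal/mol. Next, going from B3LYP-D3(BJ)/def2-SVP to ωB97X-D/def2-SVP//B3LYP-D3(BJ)/def2-SVP, in electronic energy in the gas phase, raises the barrier, counted from the separated molecules, by 3.6 kcal/mol. Further, going from B3LYP-D3(BJ)/def2-SVP to ωB97X-D/def2-TZVP//B3LYP-D3(BJ)/def2-SVP, in electronic energy in the gas phase, raises the barrier, counted from the separated molecules, by 7.4 kcal/mol. Finally, going from B3LYP-D3(BJ)/def2-SVP to ωB97X-D/6-311+G(d,p)//B3LYP-D3(BJ)/def2-SVP, in electronic energy in the gas phase, raises the barrier, counted from the separated molecules, by 5.2 kcal/mol.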